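`COC(=O)[N:6]=[N+:4]=[N-:2].C[CH:5]=[CH2:7]>>COC(=O)[N:6]1[N:4]=[N:2][C@H:5](C)[CH2:7]1`

`COC(=O)[N:6]=[N+:4]=[N-:2].O=C[CH:5]=[CH2:7]>>COC(=O)[N:6]1[N:4]=[N:2][C@@H:5](C=O)[CH2:7]1`

Each of the two reactions drawn here, read from left to right, is a 1,3-dipolar cycloaddition of an azide to an alkene.

Both reactions start from the same azide, a chain of N6, N4 and N2 with a methoxycarbonyl group on N6. Both also use the same reacting unit in the alkene, a carbon-carbon double bond between the methylene end C7 and C5, which carries one hydrogen. In the methyl member the alkene is propene; in the formyl member it is acrolein. Two bonds form in each reaction: N6-C7 and N2-C5. No bond is drawn as breaking outright: N6-N4 drops to a single bond, C7-C5 drops to a single bond, and N4 and N2 are drawn doubly bonded on both sides. The one group that is changed is the substituent on C5, a methyl group in the methyl member and a formyl group in the formyl member. It stands directly on C5, a reacting atom and one end of the new bond N2-C5. Each product is a neutral ring of five atoms, N6, N4, N2, C5 and C7, with the formal charges of the azide gone. The ring bears the methoxycarbonyl group on N6 and the changed group on C5, and C7 is a ring methylene.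

The energies at both levels rest on the geometries optimised at B3LYP-D3(BJ)/def2-SVP; a barrier means, for both members, the height above the separated molecules; at 1.0 kcal/mol or less a gap counts as too close to call; all barriers here are electronic energies in the gas phase. For the methyl member the barrier at M06-2X/def2-TZVP is 23.3 kcal/mol, for the formyl member it is 20.8 kcal/mol; between the two lies a gap of 2.5 kcal/mol, the formyl member being the lower. The barriers at ωB97M-V/def2-TZVP are 21.1 kcal/mol for the methyl member and 18.6 kcal/mol for the formyl member: the formyl member has the lower one, by 2.5 kcal/mol. The methyl member's barrier moves by -2.2 kcal/mol from M06-2X/def2-TZVP to ωB97M-V/def2-TZVP, the formyl member's by -2.2 kcal/mol; the gap, the formyl member's barrier less the methyl member's, stays at -2.5 kcal/mol: no move, to the tenth. Over 490 counted pairs, made of 505 reactions of this class, barriers move by 2.3 kcal/mol in the median, gaps by 0.2 kcal/mol, each taken without its sign; in eight of ten pairs the gap moves by 0.4 kcal/mol at most; 271 of the pairs have a gap that is called at M06-2X/def2-TZVP: at ωB97M-V/def2-TZVP the order is kept in 256 of these, turned round in none and too close to call in 15; this pair is one of those counted. When a further pair of the class is taken up, the gap at M06-2X/def2-TZVP stands for the gap at ωB97M-V/def2-TZVP, give or take 0.4 kcal/mol in eight cases of ten; against a gap's 0.2 kcal/mol, a barrier's own median move is 2.3 kcal/mol: twice as much or more; none of these numbers says how accurate either level is. This pair's gap moves by 0.0 kcal/mol, within the 0.4 kcal/mol that eight of ten keep; the pair's order holds: the formyl member has the lower barrier at M06-2X/def2-TZVP and at ωB97M-V/def2-TZVP.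

How often such an estimate holds was counted on some computed cases of the class; for further cases it may hold less often.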